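The bonds to be made in `CCC(=O)[N-:8][N+:9](C)=[CH2:3].C[C:7]#[CH:2]>>CCC(=O)[N:8]1[N:9](C)[CH2:3][CH:2]=[C:7]1C` are C3-C2 and N8-C7. As drawn, from left to right, this step is a 1,3-dipolar cycloaddition of an azomethine imine to an alkyne. The azomethine imine `CCC(=O)[N-:8][N+:9](C)=[CH2:3]` is a chain of three reacting atoms: C3 is a methylene end, double-bonded to N9; N9 carries the positive charge and a methyl group; N8, joined to N9, carries the negative charge and a propanoyl group. The alkyne `C[C:7]#[CH:2]` has two different ends: C2 is the terminal carbon and bears one hydrogen, while C7 bears a methyl group. The methylene end C3 bonds to the terminal carbon C2, and the charged nitrogen N8 bonds to the methyl-bearing carbon C7. C3-N9 drops to a single bond. The triple bond C2-C7 drops to a double bond. The formal charges on N8 and N9 are gone. The product `CCC(=O)[N:8]1[N:9](C)[CH2:3][CH:2]=[C:7]1C` is a neutral five-membered ring of N8, N9, C3, C2 and C7, with its two nitrogens adjacent: C3 is now a ring methylene, C2 a ring carbon with one hydrogen, C7 a ring carbon with a methyl group, and N8 a ring nitrogen with the propanoyl group. On geometries from B3LYP-D3(BJ)/def2-SVP throughout: electronic energies in the gas phase, with barriers from the separated molecules. 8.6 kcal/mol at B3LYP-D3(BJ)/def2-SVP, 11.8 kcal/mol at B3LYP-D3(BJ)/def2-TZVP: this step's barrier moves by +3.2 kcal/mol between the two. The moves of 392 steps computed alike in its class have the median +4.2 kcal/mol; eight of ten moves range from +3.2 kcal/mol to +5.2 kcal/mol: this step lies at the lower edge of that span. The B3LYP-D3(BJ)/def2-TZVP barrier of a next step computed alike is estimated from its B3LYP-D3(BJ)/def2-SVP barrier by adding the class's median, and 1.0 kcal/mol is the allowance: eight of ten or more of the steps counted came within the allowance. Taken as it is, this step's barrier at B3LYP-D3(BJ)/def2-SVP misses the one at B3LYP-D3(BJ)/def2-TZVP by 3.2 kcal/mol; with the median added the sum reads 12.8 kcal/mol and misses by 1.0 kcal/mol: within the allowance. This step is itself among the 392 steps counted.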